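How far does the barrier of this step depend on the kind of calculation, and what do I allow for on the next step of its kind?

Let us begin with the groups on the reacting atoms, as drawn in `C[C:9](C)([CH3:8])[CH2:3][CH:4]=O>>C[C:9](C)=[CH2:3].O=[CH:4][CH3:8]`. The steps of its class are taken from two public data sets and computed anew: those in which the same pattern of bonds between the same elements forms, breaks and changes in order.

Read the reactant from its carbonyl end. C4 is an aldehyde carbon: it bears one hydrogen and a doubly bonded oxygen, and its remaining bond runs to C3. C3 is a methylene group standing between C4 and C9. C9 is a quaternary carbon: besides C3 it bears three methyl groups, and one of these carries the label C8. The other two methyl groups stay on C9 throughout. All four reacting atoms are carbon, so every bond that changes is a carbon-carbon bond. The carbon-oxygen double bond on C4 is drawn the same on both sides, and no hydrogen changes its atom. No charge is drawn anywhere.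

Now the changes. Two bonds break, C9-C8 and C3-C4, and one forms, C8-C4: the methyl group C8 passes from C9 to C4, and the chain falls apart into two molecules. C9-C3 rises to a double bond. At the saddle point the reacting atoms form a ring of four atoms, running C3, C4, C8, C9 and back to C3. The product isobutene, `[CH2:3]=[C:9](C)C`, carries the new double bond, with two methyl groups on C9 and two hydrogens on C3. The product acetaldehyde, `[CH3:8][CH:4]=O`, carries the new bond C8-C4, and C4 now bears the methyl group C8, its hydrogen and its oxygen.

Electronic energies in the gas phase, barriers from the minimum at the reactant end of the path; both levels on geometries from B3LYP-D3(BJ)/def2-SVP. At B3LYP/def2-SVP this step's barrier is 82.3 kcal/mol, at B3LYP-D3(BJ)/def2-SVP 81.8 kcal/mol: a move by -0.5 kcal/mol. That move has a median of -0.5 kcal/mol in its class (413 steps computed alike) and runs from -1.3 kcal/mol to +0.1 kcal/mol in eight of ten: this step lies inside that span. Between B3LYP/def2-SVP and B3LYP-D3(BJ)/def2-SVP the class's median move is small, -0.5 kcal/mol: on a next step of this class computed alike it is the allowance that counts: 0.8 kcal/mol around the barrier at B3LYP/def2-SVP with the median added, as in eight of ten or more of these steps. For this step the sum is 81.8 kcal/mol and the barrier at B3LYP-D3(BJ)/def2-SVP 81.8 kcal/mol: 0.0 kcal/mol apart, within the allowance; with nothing added the two barriers lie 0.5 kcal/mol apart; this step is itself among the 413 steps counted.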